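`C[C@@H](CO)[NH:9][CH:4]=O`

Which atoms make up the ring in which the bonds change? At the saddle point of this step, the reacting atoms H9, N9, C4 and H4 form a ring of four atoms. The reaction is drawn as `C[C@@H](CO)[NH:9][CH:4]=O>>C[C@@H](CO)[N:9]=[C:4]=O.[H][H]`. The class of this step gathers steps that start from one molecule, drawn from two public data sets and recomputed at one level, in each of which, as here, a hydrogen-hydrogen bond forms, a carbon-hydrogen bond breaks, a hydrogen-nitrogen bond breaks and a carbon-nitrogen single bond becomes a double bond. For the class it counts which bonds change and which of them share an atom, nothing else in the molecule; no member has more than 8 non-hydrogen atoms.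

What does the reactant carry at these atoms? The reactant `C[C@@H](CO)[NH:9][CH:4]=O` is an N-substituted formamide. C4 bears H4, a doubly bonded oxygen and N9. Besides C4, N9 bears H9 and a stereocentre, a carbon with a methyl group, a hydroxymethyl group and one hydrogen of its own. H9 and H4 therefore stand on neighbouring atoms.

Which bonds change between the named atoms? The C4-H4 bond breaks and the N9-H9 bond breaks. H9-H4 forms in the same step, and N9-C4 rises to a double bond.

What is new in the products? One product is molecular hydrogen, `[H][H]`, made of H9 and H4. The other, `C[C@@H](CO)[N:9]=[C:4]=O`, carries a new isocyanate group: N9 bears the stereocentre and a double bond to C4, and C4 bears two double bonds, one to N9 and one to oxygen.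

In this class one molecule passes through the saddle point; level, geometries and harmonic frequencies: B3LYP-D3(BJ)/def2-SVP, gas phase; both barriers count from the minimum at the reactant end of the path. Zero-point energy is what a molecule's vibrations keep at absolute zero; a barrier takes in its change from starting point to saddle point. With zero-point energy the barrier of this step reads 77.0 kcal/mol, in electronic energy 84.0 kcal/mol: they differ by the correction, -7.0 kcal/mol. 50 steps of the class are counted: their median correction is -6.8 kcal/mol, and four of five run from -8.1 kcal/mol to -6.3 kcal/mol; this step's correction lies inside that range. An estimate for a further step of the class: its electronic barrier with 6.8 kcal/mol taken off, give or take 1.3 kcal/mol; at least four counted steps in five bear that out. What the median correction gives here, 77.2 kcal/mol, misses the computed 77.0 kcal/mol by 0.2 kcal/mol: inside the margin.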